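What happens to the ring closure of this cation when its tert-butyl group is swapped for a 2-furyl group?

Start with the bonds that have to change, and take the tert-butyl member, `CC(C)(C)[C+]([CH:3]=[CH2:4])[CH:1]=[CH2:2]>>CC(C)(C)C1=[CH:1][CH2:2][CH2:4][CH+:3]1`. The new bond is C4-C2, between the two methylene ends of the reactant, `[CH2:4]=[CH:3][C+]([CH:1]=[CH2:2])C(C)(C)C`. C4-C3 drops to a single bond, and C1-C2 drops to a single bond as well, while the bond from C1 to the carbon that carries the tert-butyl group rises to a double bond. No bond breaks outright. The drawn product, `CC(C)(C)C1=CCC[CH+]1`, holds a five-membered ring that carries the tert-butyl group.

Now the one change. The 2-furyl member, `[CH2:4]=[CH:3][C+]([CH:1]=[CH2:2])c1ccco1`, differs in a single group. That group stands on the carbon joined to both C1 and C3, the carbon that bears the formal positive charge as drawn. It sits next to C1 and C3, each of which has a bond that changes. It is attached to neither C2 nor C4, the atoms of the new bond.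

Two questions are open. How high is the barrier for each member? And what does each transition state look like once the group is changed?

For the energies, the level is ωB97M-V/def2-TZVP//B3LYP-D3(BJ)/def2-SVP in the gas phase and the energies are given in electronic energy, unless something else is named; a barrier is counted from the reactant at its lowest located minimum. On the barrier itself, going from the tert-butyl member to the 2-furyl member raises the barrier in electronic energy above the reactant at its lowest located minimum at ωB97M-V/def2-TZVP//B3LYP-D3(BJ)/def2-SVP in the gas phase by 10.5 kcal/mol, from 6.7 kcal/mol to 17.2 kcal/mol.

Now look inside each transition state. For the language of bonds and charges, charges are IAO charges and bond orders are Wiberg bond orders in the IAO basis, at B3LYP-D3(BJ)/def2-SVP. Take C4-C2, the one bond that forms: how far has it come at each saddle point? The calculation finds that the share of its change in bond order that C4-C2 has made at the transition state of the tert-butyl member, 32%, is smaller than that at the transition state of the 2-furyl member, 44%. Where does that place each transition state on the path? The transition state of the tert-butyl member is early, and the transition state of the 2-furyl member is central.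

Next come the charges on the two carbons of the new bond. The charge on C4 at the transition state of the tert-butyl member, -0.17 e, and that at the transition state of the 2-furyl member, -0.19 e, are about the same. At the other end of the new bond, the charge on C2 at the transition state of the 2-furyl member, -0.19 e, is more negative than that at the transition state of the tert-butyl member, -0.16 e.

Where does the step end for each member? In the calculation, the reaction energy in electronic energy between the separate, relaxed molecules of the two sides at ωB97M-V/def2-TZVP//B3LYP-D3(BJ)/def2-SVP in the gas phase for the tert-butyl member, -22.2 kcal/mol, is lower than that for the 2-furyl member, -7.1 kcal/mol. Seen from the level used for the geometries, the barrier in electronic energy above the reactant at its lowest located minimum at B3LYP-D3(BJ)/def2-SVP in the gas phase for the 2-furyl member, 19.4 kcal/mol, is higher than that for the tert-butyl member, 7.8 kcal/mol.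

Does the barrier in this pair go along with how far C4-C2 has come at the transition state?

In this pair the lower barrier in electronic energy above the reactant at its lowest located minimum at ωB97M-V/def2-TZVP//B3LYP-D3(BJ)/def2-SVP in the gas phase goes with the smaller share of its change in bond order that C4-C2 has made at the transition state.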